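Let us take an allyl aryl ether today, `Fc1c[cH:10][cH:11][cH:8][c:9]1[O:7][CH2:5][CH:3]=[CH2:2]`, and see what it turns into: `FC1=C[CH:10]=[CH:11][C@H:8]([CH2:2][CH:3]=[CH2:5])[C:9]1=[O:7]`. Start with what is drawn. O7 links the ring carbon C9 to the methylene carbon C5, and C5 carries the vinyl unit made of C3 and C2. On one side of C9 sits the ring carbon that bears fluorine; on the other side sits C8, which bears a hydrogen. The allyl chain ends up on C8, away from the fluorine.

Which bonds must change? C8-C2 forms and O7-C5 breaks. Around them the drawn structures shift as well. C9-O7 rises to a double bond, giving the ketone. C5-C3 rises to a double bond, and C3-C2 drops to a single bond, so the allyl group arrives turned end for end. In the product C8 has four single bonds and is a stereocentre. Count the atoms O7, C5, C3, C2, C8 and C9: they make the six-membered ring of the transition state, which the calculation finds as a chair. The change at C11-C10 lies outside that ring.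

That leaves you with questions the drawing cannot settle. Do the making and the breaking go along side by side, or one after the other? Where on the path does the transition state lie? How high is it?

Two conventions, then we walk. On the bonds, bond orders are Wiberg bond orders in the IAO basis and charges are IAO charges. On the energies, what follows is electronic energy at B3LYP-D3(BJ)/def2-SVP in the gas phase wherever nothing else is named, with each barrier counted from the minimum at the reactant end of the path.

Stand near the reactant end and look at the two ends of the allyl chain, C2 facing C8 and C5 held by O7: 2% into the stretch of the path in which the bonds change, the electronic energy at B3LYP-D3(BJ)/def2-SVP in the gas phase stands at 12.2 kcal/mol above the minimum at the reactant end of the path; C8-C2 is 2.62 Å long (bond order 0.05), O7-C5 is 1.52 Å long (0.86).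

Where is the top? In the calculation, the transition state comes at 53% of the stretch of the path in which the bonds change. And how is the work shared out there? You find that at the transition state, O7-C5 is further along than C8-C2. As for the sequence over the whole stretch, along the path O7-C5 changes before C8-C2. You can pin this to positions: O7-C5 reaches half of its change at 37% of the stretch of the path in which the bonds change, while C8-C2 reaches half of its change at 61% of that stretch.

How high is the top? The path's own summit corresponds to a barrier in electronic energy above the minimum at the reactant end of the path at B3LYP-D3(BJ)/def2-SVP in the gas phase that comes to 32.7 kcal/mol. A second treatment on the same geometries yields a barrier in electronic energy above the minimum at the reactant end of the path at ωB97M-V/def2-TZVP//B3LYP-D3(BJ)/def2-SVP in the gas phase that comes to 38.0 kcal/mol.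

Now go over to the product side and look at the same two contacts again, the allyl carbon on C8 and the gap between O7 and C5: 99% into the stretch of the path in which the bonds change, the electronic energy at B3LYP-D3(BJ)/def2-SVP in the gas phase stands at 18.6 kcal/mol above the minimum at the reactant end of the path; C8-C2 is 1.63 Å long (bond order 0.87), O7-C5 is 2.54 Å long (0.04).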